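`C[CH:8]=[N+:3]=[N-:6].CC(C)(C)C[C:7]#[CH:5]`

You are looking at two partners. In the first, C8 carries a methyl group and a hydrogen, and it is joined to N3, which in turn is joined to the end atom N6; N3 carries the formal plus charge and N6 the formal minus charge. In the second, the chain ends in the triple bond between C7 and C5: C5 bears only its hydrogen, and C7 bears a methylene group that leads on to a tert-butyl group. Here is the reaction as drawn: `C[CH:8]=[N+:3]=[N-:6].CC(C)(C)C[C:7]#[CH:5]>>CC(C)(C)C[C:7]1=[CH:5][C@H:8](C)[N:3]=[N:6]1`. The step drawn here, read from left to right, is a 1,3-dipolar cycloaddition of a diazo compound to an alkyne.

Read the drawing with me. Two bonds form, C8-C5 and N6-C7. Note the pairing: C8, with its methyl group, joins C5, with its hydrogen, and the end nitrogen N6 joins C7, with its side chain. Count round the drawn ring and you get C8, C5, C7, N6, N3, five atoms. C8-N3 drops to a single bond. C5-C7, a triple bond in the alkyne, stands as a double bond in the ring. The formal charges on N3 and N6 are gone in the ring as drawn. So the methyl group and the side chain end up on ring carbons that C5 links.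

Two conventions now, for everything you will hear next. Here the level is B3LYP-D3(BJ)/def2-SVP in the gas phase, energies are told in electronic energy and a barrier is measured from the complex of the two partners, save where something else is named. Also, by bond order is meant the Wiberg bond order in the IAO basis, by charge the IAO charge.

Keep your eye on the distances C8-C5 and N6-C7. The point at 26% of the stretch of the path in which the bonds change has an electronic energy at B3LYP-D3(BJ)/def2-SVP in the gas phase of 15.2 kcal/mol above the complex of the two partners, with 2.27 Å for C8-C5 (bond order 0.25), 2.43 Å for N6-C7 (0.19). Where, then, does the transition state lie? 29% of the stretch of the path in which the bonds change lies before the transition state. How high is it? The saddle point has a barrier that comes to 15.4 kcal/mol in electronic energy above the complex of the two partners at B3LYP-D3(BJ)/def2-SVP in the gas phase, and beside it stands a barrier that comes to 17.5 kcal/mol in electronic energy above the complex of the two partners at ωB97M-V/def2-TZVP//B3LYP-D3(BJ)/def2-SVP in the gas phase. Is this transition state early or late? Early or late is judged here by the bond orders: on average the two forming bonds have come 25% of their way at the transition state (early under 40%, late over 60%), which makes it early; the place on the way, in per cent of the stretch, is a second measure. Along the path the bonds change in one stage.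

Now take the same two bonds, C8-C5 and N6-C7, beyond the saddle point. The point at 75% of the stretch of the path in which the bonds change has an electronic energy at B3LYP-D3(BJ)/def2-SVP in the gas phase of 18.9 kcal/mol below the complex of the two partners, with 1.64 Å for C8-C5 (bond order 0.92), 1.93 Å for N6-C7 (0.73). At 75% of that stretch the path is not yet at its end: the energy there lies 30.8 kcal/mol above the minimum at the product end of the path. The calculation gives a reaction energy of -49.7 kcal/mol in electronic energy between the minima at the two ends of the path at B3LYP-D3(BJ)/def2-SVP in the gas phase.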